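The forecaster saw the drawn structures, the bonds that change, the level, the medium and what was asked; it saw no number of the calculation. No energy, no distance and no charge stood in front of it, and whatever it said about them had to come from the drawing. The step as drawn is `C[N+:4](C)([O-:8])[CH2:2]/[CH:7]=[CH:3]/c1ccc(C#N)cc1>>C[N:4](C)[O:8][C@@H:3](c1ccc(C#N)cc1)[CH:7]=[CH2:2]`. The step drawn here, read from left to right, is a [2,3]-Meisenheimer rearrangement of an allylic amine oxide.

The drawing can be read atom by atom. In the reactant N4 has four bonds to heavy atoms: two to methyl groups, one to O8 and one to the methylene carbon C2. N4 bears a formal positive charge and O8 a formal negative charge. C2 is joined to C7, and C7 is doubly bonded to C3, which carries a benzene ring with a cyano group in the para position. In the product O8 is bonded to both N4 and C3, N4 has three bonds to heavy atoms, and the formal charges are gone. The three carbons C2, C7 and C3 form a chain on both sides, and in the product the double bond stands at the other end of that chain, with C2 as a terminal methylene end. The methyl groups and the ring keep their drawn connections. C3-O8 forms and C2-N4 breaks in the same step, while C3-C7 drops to a single bond and C7-C2 rises to a double bond.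

The forecaster reasoned that the step would pass through one cyclic array of N4, O8, C3, C7 and C2 and would need no intermediate. The forecaster argued that turning a charge-separated amine oxide into a neutral product should make the step exothermic. The forecaster expected a cost at C3 because the new bond would form at a benzylic carbon and conjugation of the alkene with the ring would be lost. It reasoned that the cyano-substituted ring should stabilise the benzylic terminus and offset that cost. These arguments would lead to a single figure for the barrier. The forecaster expected both C2-N4 and C3-O8 to be stretched to similar lengths at the transition state, with C3-O8 the slightly shorter. The forecaster concluded that the transition state would be central.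

Now to the calculation, and to the energies first. What follows is electronic energy at ωB97M-V/def2-TZVP on geometries from B3LYP-D3(BJ)/def2-SVP in the gas phase wherever nothing else is named, with each barrier counted from the minimum at the reactant end of the path. The step carries a 20.2 kcal/mol barrier in electronic energy above the minimum at the reactant end of the path at ωB97M-V/def2-TZVP//B3LYP-D3(BJ)/def2-SVP in the gas phase. The blind forecast of 22.0 kcal/mol for the barrier in electronic energy above the minimum at the reactant end of the path at ωB97M-V/def2-TZVP//B3LYP-D3(BJ)/def2-SVP in the gas phase lies 1.8 kcal/mol over the calculated value and counts as a hit. The overall balance of the step is a -11.5 kcal/mol reaction energy in electronic energy between the minima at the two ends of the path at ωB97M-V/def2-TZVP//B3LYP-D3(BJ)/def2-SVP in the gas phase.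

Geometry comes next, beginning with the bond that breaks. The optimised reactant has C2-N4 measuring 1.55 Å at the reactant end of the path, and the saddle point has C2-N4 measuring 2.26 Å at the transition state. The forecast of 2.15 Å for C2-N4 is 0.11 Å shorter than the calculated value and counts as a hit. The bond that forms is the next question. The product has C3-O8 measuring 1.42 Å at the product end of the path, and the saddle point has C3-O8 measuring 2.21 Å at the transition state. The forecast of 2.05 Å for C3-O8 is 0.16 Å shorter than the calculated value.

The electronic side of the step remains. The bond orders are of Wiberg's kind, in the IAO basis and the charges are IAO charges, at B3LYP-D3(BJ)/def2-SVP. Charges can be followed atom by atom. The oxygen carries -0.70 e on O8 at the reactant end of the path and -0.44 e on O8 at the transition state. The nitrogen has 0.29 e on N4 at the reactant end of the path and 0.16 e on N4 at the transition state. The terminal carbon shows -0.16 e on C2 at the reactant end of the path and -0.26 e on C2 at the transition state. The aryl-bearing carbon shows -0.11 e on C3 at the reactant end of the path and -0.06 e on C3 at the transition state.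

Bond orders give the look of the saddle point. The two bonds that form and break stand at a C3-O8 bond order of 0.28 and a C2-N4 bond order of 0.29. Along the carbon chain the calculation has a C7-C2 bond order of 1.50 and a C3-C7 bond order of 1.43. C3-O8 stands at 27% of its change in bond order, while C2-N4 stands at 67% of its change in bond order. C2-N4 is further along than C3-O8 at the transition state. The two forming and breaking bonds have made 47% of their change in bond order on average at the transition state. The blind forecast that the transition state would be central holds: the transition state is central.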